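Let us start from what is on the board. One molecule is `CCS/[CH:7]=[CH:5]/[CH:1]=[CH2:6]`: an ethylthio group sits on C7, C5 and C1 carry one hydrogen each, and C6 is a bare methylene end. The other is `N#C[C:9](C#N)=[CH2:4]`: two cyano groups sit on C9, and its partner carbon, C4, is a bare methylene end. Each molecule has two reacting ends, and that gives us a fork.

One way of joining them is the meta path, `CCS/[CH:7]=[CH:5]/[CH:1]=[CH2:6].N#C[C:9](C#N)=[CH2:4]>>CCS[C@H:7]1[CH:5]=[CH:1][CH2:6][C:9](C#N)(C#N)[CH2:4]1`, where C6-C9 and C7-C4 form. The other is the ortho path, `CCS/[CH:7]=[CH:5]/[CH:1]=[CH2:6].N#C[C:9](C#N)=[CH2:4]>>CCS[C@@H:7]1[CH:5]=[CH:1][CH2:6][CH2:4][C:9]1(C#N)C#N`, where C6-C4 and C7-C9 form. Two bonds form on each path, and each product holds a ring of six atoms. In the meta ring C4 stands between C7 and C9, while in the ortho ring C7 and C9 are neighbours. On both paths C1-C5 rises to a double bond, C5-C7 and C6-C1 drop to single bonds, and C9-C4 drops to a single bond.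

What would one expect from the structures alone? The forecaster reasoned that sulfur would donate through its lone pair and place the largest coefficient of the diene's highest filled orbital on C6. It reasoned that the two cyano groups would lower the empty orbital of the alkene and concentrate it on C4. The forecaster argued that the large-coefficient atoms should connect first, in the ortho pairing of C6 with C4. It thought that positive character at C7 would then have the sulfur beside it and that negative character at C9 would spread over both cyano groups. The forecaster mistakenly expected that the meta path would have neither kind of help for its charge; that path can have one or the other, depending on which bond leads, but not both. The forecaster expected that the ortho path would have the lower barrier, and it guessed a definite figure for the gap.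

Unless something else is named, an energy here is an electronic energy at ωB97M-V/def2-TZVP on geometries from B3LYP-D3(BJ)/def2-SVP in the gas phase and a barrier is counted from the separated molecules. On the ordering of the two barriers, the blind forecast that the ortho path would have the lower barrier holds: the barrier in electronic energy above the separated molecules at ωB97M-V/def2-TZVP//B3LYP-D3(BJ)/def2-SVP in the gas phase on the ortho path, 6.9 kcal/mol, is lower than that on the meta path, 14.8 kcal/mol. The blind forecast of 3.0 kcal/mol for the gap by which the ortho path would lie below the other, both barriers taken in electronic energy above the separated molecules at ωB97M-V/def2-TZVP//B3LYP-D3(BJ)/def2-SVP in the gas phase, came out 4.9 kcal/mol too small.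

In the calculation, the barrier in electronic energy above the separated molecules at ωB97M-V/def2-TZVP//B3LYP-D3(BJ)/def2-SVP in the gas phase of the meta path lies 7.9 kcal/mol above that of the ortho path, and the ortho path is favoured over the meta path, of the paths computed. For a second reading of the barriers, the barrier in electronic energy above the separated molecules at B3LYP-D3(BJ)/def2-SVP in the gas phase on the ortho path, -1.6 kcal/mol, is lower than that on the meta path, 8.9 kcal/mol. Next we look at the whole reaction, from the starting molecules to the ring: the reaction energy in electronic energy between the separate, relaxed molecules of the two sides at ωB97M-V/def2-TZVP//B3LYP-D3(BJ)/def2-SVP in the gas phase on the meta path, -44.7 kcal/mol, is higher than that on the ortho path, -45.8 kcal/mol.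

Now we walk each path to its transition state, and we ask how far the new bonds have come there. By bond order is meant the Wiberg bond order in the IAO basis, at B3LYP-D3(BJ)/def2-SVP. At each transition state the reacting atoms form a ring of six atoms. The transition state is early in both paths.

Take the ortho path on the board: at the ortho transition state, C7-C9 is less advanced than C6-C4. In figures, C6-C4 stands at 45% of its change in bond order at the ortho transition state, and C7-C9 stands at 9% of its change in bond order.

We turn to the meta path and put the same question to its two bonds. C7-C4 is further along than C6-C9 at the meta transition state. In figures again, C7-C4 stands at 48% of its change in bond order at the meta transition state, and C6-C9 stands at 27% of its change in bond order.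

What of the synchronicity of the two transition states? The synchronicity at the meta transition state, 0.71, is larger than that at the ortho transition state, 0.35. Let us now take the two forming bonds of each path as a pair: the mean share of their change in bond order that the two forming bonds have made at the ortho transition state, 27%, is smaller than that at the meta transition state, 38%.

Does the mean share of bond-order change go along with the barrier here?

In this pair the lower barrier in electronic energy above the separated molecules at ωB97M-V/def2-TZVP//B3LYP-D3(BJ)/def2-SVP in the gas phase goes with the smaller mean share of their change in bond order that the two forming bonds have made at the transition state.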